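The ring in which the bonds change contains six atoms at the saddle point of `CO/[CH:5]=[CH:3]/[CH:6]=[CH2:8].CN(C)C(=O)[CH:1]=[CH2:7]>>CO[C@H:5]1[CH:3]=[CH:6][CH2:8][C@@H:1](C(=O)N(C)C)[CH2:7]1`: C5, C3, C6, C8, C1 and C7. The step drawn here, read from left to right, is a Diels-Alder reaction.

What must happen to get from left to right? The drawing answers that part. C8-C1 and C5-C7 are the two new bonds. C3-C5 drops to a single bond, and so do C8-C6 and C1-C7, while C6-C3 rises to a double bond. The product carries the methoxy group on C5 and the dimethylcarbamoyl group on C1, with C7 between those two carbons. What shape does the transition state take? It is endo, with the amide carbonyl group s-cis to the reacting C1-C7 double bond.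

A drawing carries no energy, and a sceptic asks where any energy comes from before accepting it. So what was actually optimised, and how? The saddle point and the minima on both sides were optimised at B3LYP-D3(BJ)/def2-SVP. Every other level named below is a single point on those geometries. Three questions are open. How high is the barrier? What does the whole step release? And how far does each answer depend on the level chosen?

Unless something else is named, an energy here is an electronic energy at B3LYP-D3(BJ)/def2-SVP in the gas phase and a barrier is counted from the separated molecules. For the barrier, the calculation gives a barrier of 12.2 kcal/mol in electronic energy above the separated molecules at B3LYP-D3(BJ)/def2-SVP in the gas phase. For the whole step, it has a reaction energy of -39.6 kcal/mol in electronic energy between the separate, relaxed molecules of the two sides at B3LYP-D3(BJ)/def2-SVP in the gas phase.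

Those two numbers come from one level, and a careful reader asks what each part of that level contributes. Begin with the dispersion term, and take it away while the basis set stays. What remains is a barrier of 23.5 kcal/mol in electronic energy above the separated molecules at B3LYP/def2-SVP//B3LYP-D3(BJ)/def2-SVP in the gas phase. Its companion figure for the whole step is a reaction energy of -31.2 kcal/mol in electronic energy between the separate, relaxed molecules of the two sides at B3LYP/def2-SVP//B3LYP-D3(BJ)/def2-SVP in the gas phase. How large is the term's own contribution to the barrier? At B3LYP-D3(BJ)/def2-SVP, in electronic energy, the D3(BJ) dispersion term lowers the barrier, counted from the separated molecules, by 11.3 kcal/mol.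

Next comes the basis set. Keep the functional and the dispersion term, and change the basis set alone. The calculation then returns a barrier of 16.6 kcal/mol in electronic energy above the separated molecules at B3LYP-D3(BJ)/def2-TZVP//B3LYP-D3(BJ)/def2-SVP in the gas phase. The whole step comes out as a reaction energy of -33.0 kcal/mol in electronic energy between the separate, relaxed molecules of the two sides at B3LYP-D3(BJ)/def2-TZVP//B3LYP-D3(BJ)/def2-SVP in the gas phase. How far is that barrier from the starting number? With B3LYP-D3(BJ)/def2-SVP as the reference, B3LYP-D3(BJ)/def2-TZVP//B3LYP-D3(BJ)/def2-SVP gives a barrier, counted from the separated molecules, that is 4.4 kcal/mol higher, in electronic energy in the gas phase.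

That leaves the functional itself. What does another one give with the basis set of the optimisation? One answer is a barrier of 10.2 kcal/mol in electronic energy above the separated molecules at PBE0-D3(BJ)/def2-SVP//B3LYP-D3(BJ)/def2-SVP in the gas phase. For the whole step, the same single point has a reaction energy of -49.2 kcal/mol in electronic energy between the separate, relaxed molecules of the two sides at PBE0-D3(BJ)/def2-SVP//B3LYP-D3(BJ)/def2-SVP in the gas phase. Measured against the starting number, with B3LYP-D3(BJ)/def2-SVP as the reference, PBE0-D3(BJ)/def2-SVP//B3LYP-D3(BJ)/def2-SVP gives a barrier, counted from the separated molecules, that is 2.0 kcal/mol lower, in electronic energy in the gas phase.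

One further functional remains to be asked. It brings a barrier of 16.0 kcal/mol in electronic energy above the separated molecules at ωB97X-D/def2-SVP//B3LYP-D3(BJ)/def2-SVP in the gas phase. The whole step then stands at a reaction energy of -47.3 kcal/mol in electronic energy between the separate, relaxed molecules of the two sides at ωB97X-D/def2-SVP//B3LYP-D3(BJ)/def2-SVP in the gas phase. And the distance from the starting number? With B3LYP-D3(BJ)/def2-SVP as the reference, ωB97X-D/def2-SVP//B3LYP-D3(BJ)/def2-SVP gives a barrier, counted from the separated molecules, that is 3.8 kcal/mol higher, in electronic energy in the gas phase. Outside that comparison, ωB97M-V/def2-TZVP, which benchmarks usually find more accurate, gives this step a barrier of 18.5 kcal/mol and a reaction energy of -42.4 kcal/mol on the same geometries.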